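How close can a forecast made from the structures alone come to this barrier and these two bond lengths?

Let us begin with what the forecaster could see: the reaction as drawn, `O1[C@H](C(c2ccccc2)c2ccccc2)CC[C@H]([N:4](Cc2ccc[nH]2)CCC[CH2:2][Br:5])C1>>[Br-:5].c1ccc([nH]1)C[N+:4]1(CCC[CH2:2]1)[C@@H]1CO[C@H](C(c2ccccc2)c2ccccc2)CC1`. It also knew which bonds change and the setting of the calculation, and it saw none of the calculation's numbers. C2-N4 forms and Br5-C2 breaks. The change drawn is a displacement of bromide by an amine of the same chain, which closes a ring. The new ring in the drawn product has five atoms, and its nitrogen bears a formal positive charge.

Now follow the forecaster's thinking. The forecaster reasoned that a neutral molecule turning into an ion pair in the gas phase would have nothing around it to ease the developing charges. The forecaster pictured a late, highly polarised transition state. The forecaster expected the forming bond to lie close to its final length and the breaking bond to be strongly stretched.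

For the barrier, several arguments were weighed. The forecaster thought that closing this ring should freeze only a few rotors of the tether. The forecaster argued that the tether should keep nitrogen, carbon and bromine from lying on a straight line, at some cost. The forecaster assumed that the substituents on the nitrogen would raise the barrier somewhat as it became quaternary. The forecaster reasoned that the hydrogen on the pyrrole nitrogen would stabilise the departing bromide. The forecaster concluded that the ring closure and this help should bring the barrier down against reactions between separate molecules.

Let us take the calculation's energies next. A neural network potential named OrbMol v2 gave coordinates and energies. The scale is gas-phase free energy (298 K and 1 atm, low modes treated after Grimme), from the minimum at the start of the path. The step as a whole comes with a reaction energy of 5.4 kcal/mol between the minima at either end, with the products together as an ion pair. The reactant faces a 27.1 kcal/mol barrier. The blind guess of 21.0 kcal/mol for the barrier was 6.1 kcal/mol too low. The path was traced from a single starting conformer.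

Now look at the bonds. The Wiberg bond orders were computed with GFN2-xTB. The saddle point shows C2-N4 with a bond order of 0.35 in the transition structure, beside Br5-C2 with a bond order of 0.52.

Turning to the carbon-bromine bond, the reactant has Br5-C2 at 1.95 Å in the path's first minimum, and the saddle point has a Br5-C2 separation of 2.54 Å in the transition structure. The guess of 2.60 Å for Br5-C2 turned out 0.06 Å too long.

The other bond appears in the product with C2-N4 of length 1.53 Å at the product end, and the saddle point has C2-N4 at 2.00 Å at the saddle point. The forecast of 2.05 Å for C2-N4 turned out 0.05 Å too long. Even so, the forming bond is longer at the saddle point than the picture of a bond close to its final length suggested. The potential approximates ωB97M-V in def2-TZVPD. The reaction energy is uphill only because nothing solvates the ions in the gas phase: in a polar solvent such a ring closure runs downhill, to the ammonium salt.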